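`[N-:1]=[N+:9]=[O:7].CC(C)OC(=O)[CH:2]=[CH2:4]>>CC(C)OC(=O)[C@H:2]1[N:1]=[N:9][O:7][CH2:4]1`

`[N-:1]=[N+:9]=[O:7].N#CCOC(=O)[CH:2]=[CH2:4]>>N#CCOC(=O)[C@@H:2]1[N:1]=[N:9][O:7][CH2:4]1`

Taken from left to right as drawn, the one reaction is a 1,3-dipolar cycloaddition of nitrous oxide to an alkene and so is the other.

The isopropyl member and the cyanomethyl member start from the same nitrous oxide, a chain of three atoms with N9 in the middle, N1 at one end and O7 at the other, drawn with a negative charge on N1 and a positive charge on N9. Its partner on the left-hand side is in each case an ester of acrylic acid, with a carbon-carbon double bond between C2 and C4; C2 carries the ester group and C4 is the methylene end. On the right-hand side of each reaction stands one molecule, a five-membered ring of C2, N1, N9, O7 and C4. The bond changes are the same in both members: O7-C4 forms and N1-C2 forms, which closes the ring. O7-N9 drops to a single bond, C4-C2 drops to a single bond, and the two formal charges are gone. The changed group is the one on the single-bonded ester oxygen: an isopropyl group in the isopropyl member, and in the cyanomethyl member a methylene carbon bearing a cyano group. On both sides of each reaction, the ester oxygen and the carbonyl carbon stand between this group and C2.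

Reaction energies are ranked with their signs, the more negative being the lower, and not ranked at 1.0 kcal/mol or less apart; the four reaction energies are electronic energies, computed at B3LYP-D3(BJ)/def2-SVP; the structures of reactants and products were optimised once, in the gas phase, and both media use them; both reaction energies are defined alike: the difference between the separate, relaxed molecules of the two sides, with the left-hand side subtracted.

The isopropyl member's reaction energy in the gas phase amounts to -3.8 kcal/mol, the cyanomethyl member's to -2.1 kcal/mol; the difference comes to 1.7 kcal/mol, and the lower value belongs to the isopropyl member.

The isopropyl member has a reaction energy of -4.7 kcal/mol in a conductor-like polarizable continuum model of toluene, the cyanomethyl member one of -3.2 kcal/mol, so that the isopropyl member lies 1.5 kcal/mol lower.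

The cyanomethyl member's reaction energy less the isopropyl member's equals the energy of an exchange on paper, in which the cyanomethyl member's reaction runs forwards and the isopropyl member's backwards.

The step from the gas phase to the conductor-like model of toluene changes the reaction energy of the isopropyl member by -0.9 kcal/mol and that of the cyanomethyl member by -1.1 kcal/mol: the difference goes from +1.7 kcal/mol to +1.5 kcal/mol, a change of 0.2 kcal/mol.

In this class, where 104 pairs of 119 reactions are counted, one reaction energy shifts by 0.9 kcal/mol and a pair's difference by 0.3 kcal/mol (median sizes); in eight pairs out of ten the difference changes by 0.6 kcal/mol at most; of 76 pairs with a lower member in the gas phase, that member is still the lower in the conductor-like model of toluene in 68, the other one in none, and the call is too close in 8; this pair is part of that count.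

If the pair is a new one of this class, take the difference in the conductor-like model of toluene to be its value in the gas phase: within 0.6 kcal/mol of that value eight times out of ten; the ranking is kept in 68 of 76 ranked pairs; one reaction energy alone shifts by 0.9 kcal/mol in the median, at least double the 0.3 kcal/mol of a difference; the counts compare one setting with the other and give no verdict on the continuum model.

This pair: a change of 0.2 kcal/mol in the difference, within the 0.6 kcal/mol that covers eight pairs in ten; the isopropyl member stays the lower member, in the gas phase and in the conductor-like model of toluene.

How often such an estimate holds was counted on some computed cases of the class; for further cases it may hold less often.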